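At the transition state of the step below, how much of each new bond is present, and how large is the barrier? The reaction as drawn is `c1nc(c(C#N)cc1)-c1c2cc(OC)ccc2n(c1)C[CH:2]=[CH2:3].[C:5](C1CCCCC1)#[N+:6][O-:1]>>[O:1]1[C@H:2]([CH2:3][C:5](=[N:6]1)C1CCCCC1)Cn1c2ccc(cc2c(c1)-c1c(cccn1)C#N)OC`. In kind, the step is a cycloaddition of a nitrile oxide to a terminal alkene.

In the substrate, the reacting double bond joins C2 and C3 at the end of a three-carbon arm on a ring nitrogen. C3 carries only hydrogens beside that double bond, and C2 carries the methylene group that links it to the ring nitrogen. Beyond that link lies a bicyclic core with a methoxy group and a pyridine ring bearing a cyano group. In the cyclohexyl nitrile oxide, C5 bears the cyclohexyl ring and is triply bonded to N6, which bears a formal positive charge and is bonded to O1, with its formal negative charge.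

Across the arrow, C3-C5 forms and C2-O1 forms, while no bond breaks as drawn. The C3-C2 double bond turns into a single bond, and the C5-N6 triple bond turns into a double bond. The product holds a new five-membered ring. A neural network potential named OrbMol v2 yielded both geometries and energies. The potential imitates ωB97M-V/def2-TZVPD. Energies and geometries both carry a correction from a small network taught on related steps at the potential's target DFT level.

How far apart are the new bonding partners at the transition state? The optimised structure has 2.14 Å for C3-C5 and 2.28 Å for C2-O1 at the saddle point. Beside these stand C3-C5 at 1.51 Å at the end of the path and C2-O1 at 1.44 Å at the end of the path.

How much bonding do those two distances carry? In this account, GFN2-xTB supplied both the charges and the Wiberg bond orders. The forming bonds carry a bond order of 0.28 for C3-C5 at the saddle point and a bond order of 0.19 for C2-O1. And the bonds drawn within the partners? The calculation assigns a bond order of 1.69 for C3-C2, a bond order of 2.11 for C5-N6 and a bond order of 1.34 for N6-O1.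

Does charge pass between the partners there, and in which direction? The substrate has given up electron density at the transition state, and the cyclohexyl nitrile oxide has taken up electron density at the transition state.

The remaining questions concern energy. For the height of the step, gas-phase electronic energy is meant, counted from the complex of both partners. The calculation returns a barrier of 17.5 kcal/mol. Where does the step end? For the whole step, the computed result is a -43.8 kcal/mol reaction energy from one end of the path to the other. Only one starting conformer and arrangement of the partners was followed.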